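Let us start with what the forecaster had in front of it: two structures, the bonds that change, the level and the medium. It had no energy, no distance and no saddle point from the calculation. We write on the board what it saw: `CC(=O)[C:8]#[N+:2][N-:9]C.FC[C:4]#[CH:3]>>CC(=O)[c:8]1[n:2][n:9](C)[cH:3][c:4]1CF`. The step drawn here, read from left to right, is a 1,3-dipolar cycloaddition of a nitrile imine to an alkyne. Partner A is `C[N-:9][N+:2]#[C:8]C(C)=O`, which bears N2, C8 and N9, and partner B is `[CH:3]#[C:4]CF`, which bears C3 and C4.

Let us read the drawing from left to right. In partner A the chain runs from C8 through N2 to N9. C8 bears the acetyl group, and N9 bears the methyl group. In partner B the terminal carbon C3 carries its hydrogen, and C4 bears the fluoromethyl group. Two bonds form, C8-C4 and N9-C3. The product on the right holds a five-membered ring. Its acetyl and fluoromethyl groups stand on adjacent ring carbons, and its methyl group stands on a ring nitrogen.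

Now we follow the forecaster from these structures alone. The forecaster reasoned that the formal charges of the dipole would cancel in the product. It concluded that the driving force would be large and that the ring closure would hold the barrier down. It expected the neighbouring acetyl and fluoromethyl groups to add to the barrier. The forecaster inferred a single figure for the barrier above the complex of the two partners.

For the geometry the forecaster reasoned that the acetyl group would pull electron density out of the dipole. It reasoned that this would make C8 the electrophilic end. It expected C8-C4 to be the shorter forming bond at the transition state and N9-C3 to be noticeably longer. The forecaster pictured bonds only partly formed and a dipole already starting to bend. It judged the transition state central.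

Now we turn to the calculation and to the saddle point it locates. Along the path the bonds change in one stage, and the optimised structure has a single imaginary frequency of 289i cm-1. Of the stretching of the two forming bonds in the imaginary mode, C8-C4 makes up 68%. We take the two new bonds in turn, with the board divided down the middle.

Between the two carbons the saddle point has a C8-C4 distance of 2.38 Å at the transition state. The forecast of 2.25 Å for C8-C4 was 0.13 Å too short, which counts as a hit. At the nitrogen end of partner A we read an N9-C3 distance of 2.43 Å. The forecast of 2.55 Å for N9-C3 was 0.12 Å too long, which counts as a hit. For scale, the finished ring has a C8-C4 distance of 1.42 Å at the product end of the path and an N9-C3 distance of 1.37 Å.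

Distances are one measure, and we want a second one. We need one convention on the board: charges are IAO charges and bond orders are Wiberg bond orders in the IAO basis, at B3LYP-D3(BJ)/def2-SVP. The saddle point carries a C8-C4 bond order of 0.20 at the transition state and an N9-C3 bond order of 0.17. C8-C4 has covered 15% of the way to its product bond order, and N9-C3 has covered 14% of the way to its product bond order. On average the two forming bonds stand at 14% of their change in bond order. At the transition state, C8-C4 and N9-C3 are about equally far along. Among the bonds already drawn in the two partners, the same structure has a C8-N2 bond order of 1.98 at the transition state and a C4-C3 bond order of 2.65. Where does all this place the saddle point on the path? The blind forecast that the transition state would be central does not hold: the saddle point is early.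

That leaves the energies, and we begin with the orbitals of the separate partners. Here the level is ωB97M-V/def2-TZVP//B3LYP-D3(BJ)/def2-SVP in the gas phase, energies are told in electronic energy and a barrier is measured from the complex of the two partners, save where something else is named. Partner A brings the HOMO of partner A at -6.5 eV at B3LYP-D3(BJ)/def2-SVP and the LUMO of partner A at -1.6 eV at B3LYP-D3(BJ)/def2-SVP. Partner B brings the HOMO of partner B at -7.8 eV at B3LYP-D3(BJ)/def2-SVP and the LUMO of partner B at 0.1 eV at B3LYP-D3(BJ)/def2-SVP. The gap from the HOMO of partner B to the LUMO of partner A at B3LYP-D3(BJ)/def2-SVP, 6.2 eV, is smaller than the gap from the HOMO of partner A to the LUMO of partner B at B3LYP-D3(BJ)/def2-SVP, 6.6 eV.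

Next we write the energy of the whole step beside the reaction arrow, where the calculation has a -114.2 kcal/mol reaction energy at ωB97M-V/def2-TZVP//B3LYP-D3(BJ)/def2-SVP in the gas phase, in electronic energy, between the minima at the two ends of the path. Last on the board is the climb itself, and the calculation gives a 10.8 kcal/mol barrier at ωB97M-V/def2-TZVP//B3LYP-D3(BJ)/def2-SVP in the gas phase, in electronic energy, above the complex of the two partners. The blind forecast of 15.5 kcal/mol for the barrier in electronic energy above the complex of the two partners at ωB97M-V/def2-TZVP//B3LYP-D3(BJ)/def2-SVP in the gas phase was 4.7 kcal/mol too high.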